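`COC(=O)[N-:6][N+:4](C)=[CH2:3].c1coc(C[C:7]#[CH:9])n1>>COC(=O)[N:6]1[N:4](C)[CH2:3][C:7](Cc2ncco2)=[CH:9]1`

`COC(=O)[N-:6][N+:4](C)=[CH2:3].COC(=O)OC[C:7]#[CH:9]>>COC(=O)OC[C:7]1=[CH:9][N:6](C(=O)OC)[N:4](C)[CH2:3]1`

One class holds both reactions shown: taken from left to right as drawn, either one is a 1,3-dipolar cycloaddition of an azomethine imine to an alkyne.

The azomethine imine on the left-hand side is the same in both reactions: C3 is a methylene end doubly bonded to N4, N4 bears a methyl group and the positive formal charge, and N6 bears the negative formal charge and a methoxycarbonyl group. Beside it stands a terminal alkyne, with the hydrogen atom on C9 and a methylene carbon on C7: `C#CCc1ncco1` in the oxazol-2-yl member, `C#CCOC(=O)OC` in the methoxycarbonyloxy member. The right-hand side is one molecule, `COC(=O)N1C=C(Cc2ncco2)CN1C` for the oxazol-2-yl member and `COC(=O)OCC1=CN(C(=O)OC)N(C)C1` for the methoxycarbonyloxy member. Each contains a five-membered ring of two adjacent nitrogen atoms and three carbon atoms.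

In both reactions, C3-C7 forms and N6-C9 forms. C3-N4 drops to a single bond, and C7-C9, a triple bond on the left-hand side, is a double bond on the right-hand side. The formal charges on N4 and N6 are gone. The one group that is changed stands on the methylene carbon attached to C7. In the oxazol-2-yl member it is an oxazol-2-yl group, bonded through the ring carbon between the ring oxygen and the ring nitrogen; in the methoxycarbonyloxy member it is a methoxycarbonyloxy group, bonded through an oxygen atom. That methylene carbon separates the group from C7 on both sides, and on the right-hand side it lies outside the ring.

Reactants and products keep the structures optimised at B3LYP-D3(BJ)/def2-SVP, at whichever level their energy is computed; for both members the reaction energy is taken between the separate, relaxed molecules of the two sides, right-hand side less left-hand side; the reaction energies compared are electronic ones, for the gas phase; a difference of 1.0 kcal/mol or less is too close to call; above that, the lower reaction energy is the more negative or less positive one.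

For the reaction energy at M06-2X/def2-TZVP the calculation returns -64.4 kcal/mol for the oxazol-2-yl member and -66.7 kcal/mol for the methoxycarbonyloxy member: a difference of 2.3 kcal/mol, and the methoxycarbonyloxy member lies lower.

At ωB97M-V/def2-TZVP the oxazol-2-yl member shows a reaction energy of -68.0 kcal/mol, the methoxycarbonyloxy member one of -70.3 kcal/mol: a difference of 2.3 kcal/mol, and the methoxycarbonyloxy member lies lower.

The difference, the methoxycarbonyloxy member's reaction energy less the oxazol-2-yl member's, is what a formal exchange would cost or give: the methoxycarbonyloxy member's reaction forwards together with the oxazol-2-yl member's backwards.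

The shifts from M06-2X/def2-TZVP to ωB97M-V/def2-TZVP are -3.6 kcal/mol (the oxazol-2-yl member) and -3.6 kcal/mol (the methoxycarbonyloxy member); the difference is -2.3 kcal/mol both times: unchanged to the tenth.

For 263 counted pairs from 257 reactions of the class, one reaction energy shifts by 3.2 kcal/mol and a pair's difference by 0.3 kcal/mol (median sizes); in eight pairs out of ten the difference changes by 0.6 kcal/mol at most; of 212 pairs with a lower member at M06-2X/def2-TZVP, that member is still the lower at ωB97M-V/def2-TZVP in 202, the other one in none, and the call is too close in 10; the pairs counted for the class include this pair.

For one more pair from the class, the difference at ωB97M-V/def2-TZVP can be put equal to the one at M06-2X/def2-TZVP, a rule that is off by 0.6 kcal/mol or less eight times out of ten; in 202 of the 212 ranked pairs the lower member stays the same; for a single reaction energy the median shift is 3.2 kcal/mol: at least twice a difference's 0.3 kcal/mol; what is measured is the change of level, not the error of either level.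

In this pair the difference is the same to the tenth at both settings, within the rule's 0.6 kcal/mol; the ranking is the same both times: the methoxycarbonyloxy member lies lower at M06-2X/def2-TZVP and at ωB97M-V/def2-TZVP.

How often such an estimate holds was counted on some computed cases of the class; for further cases it may hold less often.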